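`CC(C)(C)[C:7]#[N+:8][CH2-:5].FC(F)(F)[C:1]#[N:6]`

A tert-butyl group stands on C7 and a trifluoromethyl group on C1 in the step `CC(C)(C)[C:7]#[N+:8][CH2-:5].FC(F)(F)[C:1]#[N:6]>>CC(C)(C)[C:7]1=[N:8][CH2:5][N:6]=[C:1]1C(F)(F)F`.

The step drawn here, read from left to right, is a 1,3-dipolar cycloaddition of a nitrile ylide to a cyano group.

What are the two molecules on the left? `[CH2-:5][N+:8]#[C:7]C(C)(C)C` is the nitrile ylide, a chain of C7, N8 and C5. It has a triple bond from C7 to N8, a formal positive charge on N8 and a formal negative charge on C5, and C5 carries two hydrogens. `[N:6]#[C:1]C(F)(F)F` holds the cyano group, with C1 triple-bonded to N6, and N6 carries no substituent.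

Which atoms meet? C7 and C5 are the two ends of the ylide that take up new bonds. C1 and N6 are the two ends of the cyano group that receive them.

What stands on the right? There is one molecule, `CC(C)(C)C1=NCN=C1C(F)(F)F`, with a five-membered ring and no formal charges. The ring holds two double bonds, each of them from carbon to nitrogen.

Which bonds are new, and which are gone? Two bonds form: C7-C1 joins carbon to carbon, and C5-N6 joins the methylene end of the ylide to the nitrogen of the cyano group. No bond breaks. C1-N6 drops to a double bond, and the triple bond of the ylide appears as a double bond in the ring.

Each reaction energy is the difference between the separate, relaxed molecules of the two sides: what the product side has, less what the reactant side has; the class is one in which two molecules become one; geometries, harmonic frequencies and energies are all computed at B3LYP-D3(BJ)/def2-SVP in the gas phase; 298.15 K, every species an ideal gas at 1 atm. The correction of this step is +20.4 kcal/mol: its reaction energy is -71.4 kcal/mol in electronic energy and -51.0 kcal/mol in free energy. Two molecules end as one, so free motion has turned into vibration: the entropy term alone comes to +16.4 kcal/mol; the rest of the correction, +4.0 kcal/mol, is zero-point energy and thermal enthalpy. Over all 22,021 computed steps in which two molecules become one, whatever their class, none larger than 28 non-hydrogen atoms, around a median of +18.1 kcal/mol, four in five of the corrections lie from +16.1 kcal/mol to +19.7 kcal/mol; so a step of no known class is estimated by its electronic reaction energy plus 18.1 kcal/mol, with 2.0 kcal/mol as the margin. The margin is too narrow for some kinds of joining, though, whose correction is only about 15 kcal/mol. For the 39 steps counted in this class alone the correction has a median of +18.8 kcal/mol and spans +18.3 kcal/mol to +19.8 kcal/mol in four cases of five; the step told here stands over that range. On a further step of the class the estimate of the reaction energy in free energy is its electronic reaction energy plus 18.8 kcal/mol, give or take 1.0 kcal/mol, that range's farthest reach from its median; a margin here is on the correction alone, not on the reaction energy's own accuracy. On this step the coarser rule gives -53.3 kcal/mol against -51.0 kcal/mol computed: 2.3 kcal/mol apart, outside the coarser rule's margin of 2.0 kcal/mol. The class's rule yields -71.4 kcal/mol plus 18.8 kcal/mol, that is -52.6 kcal/mol, and leaves 1.6 kcal/mol to the computed -51.0 kcal/mol: outside the class's margin of 1.0 kcal/mol; here the class's rule comes nearer.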